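At the reactant end of the path, with every bond still as drawn, stands `CC(C)[C:3]1=[CH:9][CH2:8]S[CH2:5]1`, a five-membered ring of four carbon atoms and one sulfur atom, with an isopropyl group on C3. The step as drawn runs `CC(C)[C:3]1=[CH:9][CH2:8]S[CH2:5]1>>CC(C)[c:3]1[cH:9][cH:8]s[cH:5]1.[H][H]`. As drawn, from left to right, this step is a loss of dihydrogen from a five-membered ring (a 1,4-elimination across the ring).

Reading round the ring from the atom that bears the isopropyl group: C3 carries the double bond to C9, C9 is bonded to C8, C8 to the sulfur, the sulfur to C5, and C5 back to C3. C5 and C8 are the two carbon atoms bonded to sulfur, and each of them bears two hydrogen atoms, of which one is named here: H5 on C5, H8 on C8. In the reactant those two named atoms are bonded to nothing but their carbons; on the other side of the arrow they are bonded to each other in `[H][H]`. The drawing fixes the count: two bonds break, H8-C8 and C5-H5, and one forms, H8-H5. The ring that remains is `CC(C)[c:3]1[cH:9][cH:8]s[cH:5]1`, still five-membered, with the sulfur still between C5 and C8 and the isopropyl group still on C3. Its bonds are redrawn as well: C8-C9 rises to a double bond, C3-C5 rises to a double bond, and C9-C3 drops to a single bond.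

The discussion now turns from the drawing to the calculation. The setting, unless another is named: electronic energy, B3LYP-D3(BJ)/def2-SVP, the gas phase, with a barrier measured from the minimum at the reactant end of the path. Here by bond order is meant the Wiberg bond order in the IAO basis.

On the path, the atoms to watch are H8 and H5 and the carbons that carry them, C5 and C8. Once 26% of the stretch of the path in which the bonds change lies behind, the electronic energy at B3LYP-D3(BJ)/def2-SVP in the gas phase has come to 57.3 kcal/mol above the minimum at the reactant end of the path; H8-H5 measures 1.19 Å (bond order 0.27), H8-C8 measures 1.43 Å (0.62), C5-H5 measures 1.44 Å (0.62).

The structures alone leave the position of the saddle point open. Where does the transition state lie? The transition state is reached at 36% of the stretch of the path in which the bonds change. How high does it stand? The calculation gives a 60.2 kcal/mol barrier at B3LYP-D3(BJ)/def2-SVP in the gas phase, in electronic energy, above the minimum at the reactant end of the path. Beside it stands a 63.2 kcal/mol barrier at ωB97M-V/def2-TZVP//B3LYP-D3(BJ)/def2-SVP in the gas phase, in electronic energy, above the minimum at the reactant end of the path. How far have the three forming and breaking bonds come at that point? The three forming and breaking bonds have made 49% of their change in bond order at the transition state, on average: by that measure (under 40% early, over 60% late) it is central; where it lies on the way, in per cent of the stretch, is another measure.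

The two departing hydrogen atoms stand on carbons that differ in their neighbours: C5 is bonded to C3, which bears the isopropyl group, and C8 is bonded to C9, which bears a hydrogen atom. Do H8-C8 and C5-H5 change together, or one after the other? Along the path H8-C8 and C5-H5 change together. At the saddle point itself, H8-C8 and C5-H5 are about equally far along at the transition state.

Beyond the saddle point, attention stays on H8-H5, H8-C8 and C5-H5. Once 98% of the stretch of the path in which the bonds change lies behind, the electronic energy at B3LYP-D3(BJ)/def2-SVP in the gas phase has come to 34.8 kcal/mol above the minimum at the reactant end of the path; H8-H5 measures 0.77 Å (bond order 0.93), H8-C8 measures 2.15 Å (0.04), C5-H5 measures 2.14 Å (0.05).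

The path goes on beyond the point at 98% of that stretch: the energy there is still 20.3 kcal/mol above the minimum at the product end of the path. The step as drawn carries a 14.5 kcal/mol reaction energy at B3LYP-D3(BJ)/def2-SVP in the gas phase, in electronic energy, between the minima at the two ends of the path.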